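`N#C[C:8]([CH:1]=[CH2:3])=[CH2:5].CN1C(=O)[CH:6]=[CH:7]C1=O`

The position that varies is C8, an inner carbon of a butadiene chain, and five groups are tried there: cyano, trifluoromethyl, chloro, methyl and fluoro. The other molecule is the same throughout, the cyclic imide `CN1C(=O)[CH:6]=[CH:7]C1=O`, whose ring carries a methyl group on nitrogen and a double bond between C6 and C7. For the cyano member the whole change is drawn as `N#C[C:8]([CH:1]=[CH2:3])=[CH2:5].CN1C(=O)[CH:6]=[CH:7]C1=O>>CN1C(=O)[C@H:6]2[CH2:3][CH:1]=[C:8](C#N)[CH2:5][C@H:7]2C1=O`.

What all five share can be read off the drawn structures. The diene chain runs C3, C1, C8, C5, with methylene groups at C3 and C5. C3-C6 forms and C5-C7 forms, two new bonds in all, and no bond breaks outright. C3-C1 drops to a single bond, C8-C5 drops to a single bond, and C6-C7 drops to a single bond, while C1-C8 rises to a double bond. The reacting atoms form a ring of six atoms at the transition state. The product is bicyclic: a new carbon ring of six members is fused along the bond between C6 and C7 to the imide ring of five members.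

Where does the varied group sit relative to the new bonds? C8 is bonded directly to C5, the methylene end that joins C7. C3, the end that joins C6, lies two atoms away from C8, across C1. The group stays on C8 throughout and ends on one carbon of the ring double bond of the product, as in `CN1C(=O)[C@H:6]2[CH2:3][CH:1]=[C:8](C#N)[CH2:5][C@H:7]2C1=O`. As drawn, the members fall into three groups by the atom attached to C8. In the cyano diene `C=CC(=C)C#N`, the trifluoromethyl diene `C=CC(=C)C(F)(F)F` and the methyl diene `C=CC(=C)C` that atom is a carbon. In `C=CC(=C)Cl` it is a chlorine and in `C=CC(=C)F` a fluorine. Among the three carbon groups, the cyano carbon carries a triple bond to nitrogen, the trifluoromethyl carbon three fluorine atoms, and the methyl carbon three hydrogen atoms.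

How high is the climb in each case? On the convention, barriers are counted from the separated molecules; unless something else is named they are given in electronic energy, in the gas phase, at ωB97M-V/def2-TZVP//B3LYP-D3(BJ)/def2-SVP. Taking neighbours in turn, the barrier in electronic energy above the separated molecules at ωB97M-V/def2-TZVP//B3LYP-D3(BJ)/def2-SVP in the gas phase for the cyano member, 11.9 kcal/mol, and that for the trifluoromethyl member, 11.0 kcal/mol, are about the same. Going on from a carbon group to a halogen, the barrier in electronic energy above the separated molecules at ωB97M-V/def2-TZVP//B3LYP-D3(BJ)/def2-SVP in the gas phase for the chloro member, 12.1 kcal/mol, is higher than that for the trifluoromethyl member, 11.0 kcal/mol. For the next pair, the barrier in electronic energy above the separated molecules at ωB97M-V/def2-TZVP//B3LYP-D3(BJ)/def2-SVP in the gas phase for the chloro member, 12.1 kcal/mol, and that for the methyl member, 11.2 kcal/mol, are about the same. In the remaining pair, the barrier in electronic energy above the separated molecules at ωB97M-V/def2-TZVP//B3LYP-D3(BJ)/def2-SVP in the gas phase for the methyl member, 11.2 kcal/mol, is lower than that for the fluoro member, 13.4 kcal/mol. The five values span a range of 2.4 kcal/mol between the lowest and the highest value of the barrier in electronic energy above the separated molecules at ωB97M-V/def2-TZVP//B3LYP-D3(BJ)/def2-SVP in the gas phase in the series.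

The diene is unsymmetrical in every member, with the group next to one reacting end only. Do the two new bonds reflect this at the saddle point? For the lengths, C5-C7 at the transition state of the cyano member, 2.24 Å, is shorter than C3-C6, 2.33 Å. With the trifluoromethyl group, C3-C6 at the transition state of the trifluoromethyl member, 2.29 Å, and C5-C7, 2.28 Å, are about the same. With chlorine on C8, C3-C6 at the transition state of the chloro member, 2.29 Å, and C5-C7, 2.26 Å, are about the same. With the methyl group, C5-C7 at the transition state of the methyl member, 2.26 Å, is shorter than C3-C6, 2.32 Å. With fluorine on C8, C3-C6 at the transition state of the fluoro member, 2.28 Å, and C5-C7, 2.26 Å, are about the same.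

A length is one measure of a forming bond, and the bond order is another. Here bond orders are Wiberg bond orders in the IAO basis, at B3LYP-D3(BJ)/def2-SVP. In the cyano member, C3-C6 has covered 28% of the way to its product bond order at the transition state of the cyano member, and C5-C7 has covered 33% of the way to its product bond order. For the trifluoromethyl group the computed bond orders say that at the transition state of the trifluoromethyl member, C5-C7 and C3-C6 are about equally far along. The same question for the methyl group has the answer that C5-C7 and C3-C6 are about equally far along at the transition state of the methyl member. As to the place of the saddle point along the path, the transition state is early in all five members.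

Which other quantity changes from member to member? The products differ only in the group on C8, now on the ring double bond, and the energy of the whole change is available for each. The calculation places the members in rising order of the reaction energy in electronic energy between the separate, relaxed molecules of the two sides at ωB97M-V/def2-TZVP//B3LYP-D3(BJ)/def2-SVP in the gas phase: the trifluoromethyl member, -53.9 kcal/mol; the methyl member, -52.2 kcal/mol, and the cyano member, -51.8 kcal/mol, and the chloro member, -51.5 kcal/mol, about the same; the fluoro member, -50.2 kcal/mol. Does the reaction energy go along with the barrier here? Among the five members, in every pair that differs in both, the lower barrier in electronic energy above the separated molecules at ωB97M-V/def2-TZVP//B3LYP-D3(BJ)/def2-SVP in the gas phase goes with the lower reaction energy between the separate, relaxed molecules of the two sides.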